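Let us put two molecules on the board, `C1CC[CH:8]=[C:6]([CH:7]=[CH2:9])C1` and `[CH2:1]=[S:4]`, and look at how they can meet. In the first molecule, the four carbons C9, C7, C6 and C8 make up the diene. C9 is the methylene end of the vinyl group, carrying two hydrogens and bonded to C7 alone. C8 is the ring end, carrying one hydrogen and bonded to C6 and to a ring methylene. The second molecule offers two ends as well, C1 with its two hydrogens and S4 with none.

Each end of the diene takes one end of the partner, and that leaves two pairings. In the first, sulfur goes to the ring end: `C1CC[CH:8]=[C:6]([CH:7]=[CH2:9])C1.[CH2:1]=[S:4]>>C1CC[C@@H:8]2[C:6](=[CH:7][CH2:9][CH2:1][S:4]2)C1`. Here C9-C1 forms and C8-S4 forms. In the second, sulfur goes to the methylene end: `C1CC[CH:8]=[C:6]([CH:7]=[CH2:9])C1.[CH2:1]=[S:4]>>C1CC[C@@H:8]2[C:6](=[CH:7][CH2:9][S:4][CH2:1]2)C1`. Here C8-C1 forms and C9-S4 forms.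

The products are `[CH:7]1=[C:6]2CCCC[C@H:8]2[S:4][CH2:1][CH2:9]1` and `[CH:7]1=[C:6]2CCCC[C@H:8]2[CH2:1][S:4][CH2:9]1`. Each carries a new six-membered ring holding the sulfur, fused to the old carbocycle. In the first product, sulfur sits between C8 and C1; in the second, it sits between C9 and C1. Either way, C7-C6 rises to a double bond, C9-C7 and C6-C8 drop to single bonds, and C1-S4 drops to a single bond.

So we have three questions on the board. How far have the new bonds come at each transition state? How high is each barrier, counted from the same two molecules? And what, if anything, sets the two transition states apart?

We start with the bonds. Bond orders are Wiberg bond orders in the IAO basis, at B3LYP-D3(BJ)/def2-SVP. Take the pairing with sulfur on C8 and look at the new carbon-carbon bond: C9-C1 has made 29% of its change in bond order at the transition state of the sulfur at more substituted end path. The new carbon-sulfur bond comes next: C8-S4 has made 23% of its change in bond order. Now we move sulfur to C9 and ask the same of that structure. For its carbon-carbon bond, C8-C1 has made 29% of its change in bond order at the transition state of the sulfur at less substituted end path. For its carbon-sulfur bond, C9-S4 has made 26% of its change in bond order.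

Now the energies. Energies are given in electronic energy at ωB97M-V/def2-TZVP//B3LYP-D3(BJ)/def2-SVP in the gas phase and a barrier is counted from the separated molecules, unless something else is named. Both paths start from the same pair of molecules, and the barrier in electronic energy above the separated molecules at ωB97M-V/def2-TZVP//B3LYP-D3(BJ)/def2-SVP in the gas phase on the sulfur at more substituted end path, 5.2 kcal/mol, and that on the sulfur at less substituted end path, 6.0 kcal/mol, are about the same. Set side by side, the barrier in electronic energy above the separated molecules at ωB97M-V/def2-TZVP//B3LYP-D3(BJ)/def2-SVP in the gas phase of the sulfur at less substituted end path and that of the sulfur at more substituted end path lie 0.8 kcal/mol apart, which counts as about the same. The sulfur at more substituted end path and the sulfur at less substituted end path lie too close to name a winner.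

With both barriers on the board, we can go back to the structures and take the remaining question one part at a time. How much of the bond change has happened at each saddle point, counting both new bonds? The mean share of their change in bond order that the two forming bonds have made at the transition state of the sulfur at more substituted end path, 26%, and that at the transition state of the sulfur at less substituted end path, 27%, are about the same. Where do the saddle points sit along their paths? The transition state is early in both paths. How evenly is the work shared between the two new bonds in each structure? The synchronicity at the transition state of the sulfur at less substituted end path, 0.95, is larger than that at the transition state of the sulfur at more substituted end path, 0.88. Back to the pair C8-C1 and C9-S4: at the transition state of the sulfur at less substituted end path, C8-C1 and C9-S4 are about equally far along.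

That leaves the far side of each saddle point, where the two fused rings differ in the position of the sulfur. What does the calculation say about the two products relative to the starting pair? The reaction energy in electronic energy between the separate, relaxed molecules of the two sides at ωB97M-V/def2-TZVP//B3LYP-D3(BJ)/def2-SVP in the gas phase on the sulfur at more substituted end path, -47.6 kcal/mol, and that on the sulfur at less substituted end path, -47.3 kcal/mol, are about the same. We finish with the level that gave the structures, where the barrier in electronic energy above the separated molecules at B3LYP-D3(BJ)/def2-SVP in the gas phase on the sulfur at more substituted end path, -1.1 kcal/mol, and that on the sulfur at less substituted end path, -0.2 kcal/mol, are about the same.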